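How far along its path does the saddle point lie when these two ketenes combine, and does this step go with others of its class?

Let us start at the reactant end of the path, where both ketenes are intact and no bond has started to change. The step runs `C[CH:7]=[C:2]=O.CCC(C)=[C:4]=[O:8]>>CC/C(C)=[C:4]1\[C@H:7](C)[C:2](=O)[O:8]1`. As drawn, from left to right, this step is a [2+2] cycloaddition of two ketenes to a 4-alkylidene beta-lactone (the diketene type).

One partner is `C[CH:7]=[C:2]=O`. Its chain runs from a methyl group to C7, then to C2, then to an oxygen atom without a label. C7 is double-bonded to C2, and C2 is double-bonded to that oxygen. C7 carries the methyl group and one hydrogen, while C2 carries no substituent.

The other partner is `CCC(C)=[C:4]=[O:8]`. Here C4 is the central ketene carbon, double-bonded to O8 on one side and on the other to a carbon that bears a methyl group and an ethyl group. C4 itself carries no substituent.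

Now read across to the product, `CC/C(C)=[C:4]1\[C@H:7](C)[C:2](=O)[O:8]1`. It has a four-membered ring with one oxygen atom in it. Around that ring the atoms run C4, C7, C2, O8 and back to C4.

Two bonds form in this step. C7-C4 forms between the methyl-bearing carbon of one ketene and the central carbon of the other. C2-O8 forms between C2, the central carbon of the methyl-bearing ketene, and O8, the oxygen of its partner. C7-C2 drops to a single bond, and C4-O8 drops to a single bond; both stay in the ring. No bond in this step breaks.

The rest stays as drawn. The double bond from C4 to the carbon with the methyl and ethyl groups remains, now outside the ring. C2 keeps its double bond to the unlabelled oxygen, which makes it a carbonyl carbon of the ring. C7 ends with its methyl group and its hydrogen, and the product is drawn with one definite configuration at C7 and one definite arrangement about the outer double bond.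

The groups at the reacting atoms are few: a methyl group and a hydrogen on C7, and the methyl and ethyl groups one atom away from C4.

Counted from the complex of the two partners, the energies are electronic, at B3LYP-D3(BJ)/def2-SVP in the gas phase; how far a bond has come is measured by the share made of its change in Wiberg bond order from end to end of the path. This step's barrier is 22.5 kcal/mol and its reaction energy -28.7 kcal/mol. The saddle point has C7-C4 at 1.61 Å (bond order 0.76) and C2-O8 at 2.43 Å (bond order 0.15). At the saddle point the two forming bonds have come 46% of their way on the mean; its class, 251 steps computed alike, has a median of 33%, with eight of ten from 26% to 44%: this step lies over the upper end of that span. Cut in two at their median reaction energy, -30.8 kcal/mol, these steps part so: the more downhill half has its saddle points at a median of 28%, the other half at 39%: in this class the bonds have come less far at the saddle points of the more downhill steps; this step is of the less downhill half. Three classes computed alike, in the order of their median reaction energies, each with that median and with the median of how far the bonds have come at its saddle points: 1,461 steps of the kind a 1,3-dipolar cycloaddition of a nitrile oxide to an alkene: -34.6 kcal/mol, 26%; this step's own class, 251 steps: -30.8 kcal/mol, 33%; 90 steps of the kind a retro-Diels-Alder loss of an alkyne from a 7-oxanorbornadiene to a furan: +11.2 kcal/mol, 60%. Of every 100 steps of this step's class 97 have the bond in C7-C4's place further along at the saddle point, 0 the one in C2-O8's place, and in 3 the two are level or no call can be made; in this step C7-C4 is the further along. Within 11 points of the median of this step's class: there lie eight of ten or more of its steps, and so much a next step of the class has to allow for; less far the more downhill that next step is. At the more reliable ωB97M-V/def2-TZVP the median reaction energy for the 1,3-dipolar cycloaddition of a nitrile oxide to an alkene would be about -45 kcal/mol in place of -34.6 kcal/mol.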